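Student: In this step, what sits at the reacting atoms, and which bonds change between them?

Tutor: Start with the drawing, and read off the groups at the atoms that react: `C[N+:9](=[CH2:6])[N-:4]C(=O)C(F)(F)F.C1CC1[CH:2]=[CH2:1]>>C[N:9]1[CH2:6][C@H:2](C2CC2)[CH2:1][N:4]1C(=O)C(F)(F)F`.

As drawn, from left to right, this step is a 1,3-dipolar cycloaddition of an azomethine imine to an alkene.

In the azomethine imine, the middle atom is N9, which carries a formal positive charge and a methyl group. N9 is double-bonded to C6, a methylene carbon, and single-bonded to N4. N4 carries the formal negative charge and a trifluoroacetyl group, whose carbonyl carbon is bonded to a trifluoromethyl group. The alkene is vinylcyclopropane: C1 is its terminal methylene carbon, and C2 carries one hydrogen and a cyclopropyl group.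

Now the changes. Two bonds form: C6-C2 is a new bond, joining the methylene carbon of the azomethine imine to the substituted alkene carbon, and N4-C1 is a new bond, joining the acylated nitrogen to the terminal alkene carbon. C6-N9 drops to a single bond, and C2-C1 drops to a single bond. The product is a neutral five-membered ring with the atoms N9, C6, C2, C1 and N4 in that order, closed by the nitrogen-nitrogen bond of the azomethine imine. C2 is a stereocentre in the product, drawn with one configuration.

Each barrier stands above the separated molecules; the structures are the gas-phase ones throughout, and a solvent model is laid on them in single-point calculations; every barrier here is an electronic energy at B3LYP-D3(BJ)/def2-SVP.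

From the gas phase to a conductor-like polarizable continuum model of toluene this step's barrier goes from 6.5 kcal/mol to 8.2 kcal/mol: a change of +1.7 kcal/mol.

Across the 222 steps counted in this class, this change of medium moves the barrier by +1.6 kcal/mol in the median; +0.8 kcal/mol to +2.6 kcal/mol covers eight of ten steps; this step belongs to those counted and lies within that span.

When a further step of the class is taken up, the barrier in the conductor-like model of toluene is estimated as the one in the gas phase plus 1.6 kcal/mol; that estimate has a margin of 1.0 kcal/mol, the span's greatest distance from the median; the margin takes up the spread of the shift: how near a continuum model comes to a real solvent is another matter; with 1.0 kcal/mol of margin on 1.6 kcal/mol, eight cases of ten share the sign of the shift, while its size runs from +0.8 kcal/mol to +2.6 kcal/mol.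

On the present step 6.5 kcal/mol plus 1.6 kcal/mol comes out at 8.1 kcal/mol; the calculation in the conductor-like model of toluene gives 8.2 kcal/mol, a distance of 0.1 kcal/mol, inside the margin; without the 1.6 kcal/mol of the rule the gap is 1.7 kcal/mol.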